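Here is the step: `Cc1ccc(-c2ccc(C[N@H+:6](CCNc3ccnc4cc(Cl)ccc34)[C@:7](Oc3ccccc3)(OC(C)(C)C)[O-:11])s2)cc1.[nH:2]1cccc[c:5]1=[O:4]>>O(C(C)(C)C)[C@@:7](Oc1ccccc1)([N:6](Cc1sc(-c2ccc(cc2)C)cc1)CCNc1ccnc2c1ccc(c2)Cl)[OH:11].[c:5]1(cccc[n:2]1)[OH:4]`. How high is its barrier, and how far have the bonds to the moving hydrogens changed at the transition state?

The forecaster thought that the pyridone would act as a shuttle with two working ends. H2 should go to O11, and O4 should take H6 from N6. The forecaster reasoned that the charge-separated adduct would be badly stabilised in the gas phase. A positive nitrogen next to a negative oxygen should leave the alkoxide extremely basic. That basicity should remain even with the phenoxy and tert-butoxy groups on C7 pulling some density away. The cost of tautomerising the pyridone was thought to be small beside the gain from neutralising the charges. The step should therefore be strongly downhill, and its barrier should be low. In the forecaster's view, zero-point loss of the stretching modes should lower the barrier further in free energy.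

For the geometry, the forecaster expected an asynchronous transfer with H2 moving to O11 early. The saddle point should then be defined mainly by H6 leaving N6 for O4. The ammonium should be a fairly strong acid and the developing pyridonate oxygen a good base, so H6 should be only moderately advanced. The forecaster concluded that the H6-O4 contact would be longer than the N6-H6 bond being broken.

Before any numbers, let us name the step. The change drawn is a proton relay through 2-pyridone that turns a zwitterionic tetrahedral adduct into the neutral one.

A neural network potential named OrbMol v2 gave the energies and structures.

Gas-phase free energy (1 atm, 298 K, low modes treated after Grimme) is meant, counted from the path's first minimum; in that minimum the molecules lie together as a single complex.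

Now for the height of the barrier. The calculation shows a 4.2 kcal/mol barrier. The blind forecast of 3.0 kcal/mol for the barrier came out 1.2 kcal/mol too low. The reaction as a whole comes with a reaction energy that comes to 1.1 kcal/mol from start to end of the path, where the products lie together as one complex. At this level, and counted from complex to complex, the guess of a strongly downhill step did not hold. One arrangement and conformer of the partners was followed, and a lower one may exist.

Let us go through the geometry one bond at a time. Wiberg bond orders stem from GFN2-xTB.

Take H2 on the pyridone side, where the reactant has N2-H2 at 1.04 Å in the path's first minimum. The saddle point shows N2-H2 at 1.19 Å in the transition structure and a bond order of 0.54 for N2-H2. It also shows O11-H2 at 1.30 Å at the saddle and a bond order of 0.34 for O11-H2. The product has O11-H2 of length 1.00 Å at the path's end.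

Now take H6 at the nitrogen N6, where the reactant has an N6-H6 length of 1.05 Å at the start of the path. The optimised saddle point shows N6-H6 at 1.37 Å at the saddle. The forecast of 1.20 Å for N6-H6 ended up 0.17 Å too short. The same bond shows a bond order of 0.35 for N6-H6. N6-H6 at the transition state, 1.37 Å, is longer than N2-H2, 1.19 Å.

The saddle point also carries a bond order of 1.18 for C7-O11 at the saddle point and a bond order of 1.29 for O4-C5.

The remaining bond is H6-O4, and the product has H6-O4 at 1.00 Å at the product end. The saddle point shows a bond order of 0.52 for H6-O4 in the transition state and H6-O4 at 1.15 Å at the transition state. The guess of 1.35 Å for H6-O4 turned out 0.20 Å too long. The guess that H2 would move ahead of H6 did not hold, as H6 is further transferred at the saddle point. The potential imitates ωB97M-V/def2-TZVPD. The energy of the saddle point was lowered by three tenths of a kcal/mol, to agree with DFT on similar steps.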